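`O=[C:3]1CN[CH2:5]1.[CH2:9]=[CH2:4]`

Question: for the insertion of ethene into the ring of `O=[C:3]1CN[CH2:5]1`, how does the computed barrier depend on the level at which the energy is evaluated?

Answer. At the saddle point the reacting atoms C3, C5, C9 and C4 form a ring of four atoms, and every bond that changes lies in it. The labelled reaction is `O=[C:3]1CN[CH2:5]1.[CH2:9]=[CH2:4]>>O=[C:3]1CN[CH2:5][CH2:9][CH2:4]1`. In the ketone `O=[C:3]1CN[CH2:5]1` the carbonyl carbon C3 is bonded to the methylene carbon C5, which in turn is bonded to the nitrogen. Ethene, `[CH2:9]=[CH2:4]`, brings the two carbons C9 and C4. C5-C3 breaks. C5-C9 forms, and C4-C3 forms. C4-C9 drops to a single bond. The two ethene carbons thus end up between C5 and C3, and the four-membered ring of the ketone becomes the six-membered ring of `O=C1CCCNC1`.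

The saddle point and the minima on both sides of it were optimised at B3LYP-D3(BJ)/def2-SVP in the gas phase; each of the other levels is a single point on those structures. Two questions are open. How high is the barrier at the geometry's own level, and what does each of the other three levels make of it? By how much, and in which direction, does each of them differ from the geometry's own level?

A word on conventions comes before the energies: unless something else is named, an energy here is an electronic energy at B3LYP-D3(BJ)/def2-SVP in the gas phase, and a barrier is counted from the separated molecules. For the insertion the calculation finds a 52.9 kcal/mol barrier in electronic energy above the separated molecules at B3LYP-D3(BJ)/def2-SVP in the gas phase. With the same structures kept, the next level yields a 58.4 kcal/mol barrier in electronic energy above the separated molecules at B3LYP/def2-SVP//B3LYP-D3(BJ)/def2-SVP in the gas phase. The third level to be asked returns a 54.8 kcal/mol barrier in electronic energy above the separated molecules at M06-2X/def2-TZVP//B3LYP-D3(BJ)/def2-SVP in the gas phase. The fourth has a 56.9 kcal/mol barrier in electronic energy above the separated molecules at ωB97M-V/def2-TZVP//B3LYP-D3(BJ)/def2-SVP in the gas phase.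

Now the shifts, in the same order of levels. Going from B3LYP-D3(BJ)/def2-SVP to B3LYP/def2-SVP//B3LYP-D3(BJ)/def2-SVP, in electronic energy in the gas phase, raises the barrier, counted from the separated molecules, by 5.6 kcal/mol. Going from B3LYP-D3(BJ)/def2-SVP to M06-2X/def2-TZVP//B3LYP-D3(BJ)/def2-SVP, in electronic energy in the gas phase, raises the barrier, counted from the separated molecules, by 1.9 kcal/mol. Going from B3LYP-D3(BJ)/def2-SVP to ωB97M-V/def2-TZVP//B3LYP-D3(BJ)/def2-SVP, in electronic energy in the gas phase, raises the barrier, counted from the separated molecules, by 4.0 kcal/mol.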